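`C=CC[N+:1](=[CH2:7])[O-:4].C/[CH:6]=[CH:3]/C=O>>C=CC[N:1]1[CH2:7][C@@H:6](C)[C@H:3](C=O)[O:4]1`

`C1CC1[N+:1](=[CH2:7])[O-:4].C/[CH:6]=[CH:3]/C=O>>C[C@H:6]1[CH2:7][N:1](C2CC2)[O:4][C@@H:3]1C=O`

Taken from left to right as drawn, the one reaction is a 1,3-dipolar cycloaddition of a nitrone to an alkene and so is the other.

Both reactions start from the same alkene, with a double bond between C6 and C3, a methyl group on C6 and a formyl group on C3. On the left-hand side of each reaction this alkene stands beside a nitrone, in which N1 carries a positive formal charge, O4 carries a negative one, and a double bond joins N1 to the methylene carbon C7. The right-hand side of each reaction is one neutral molecule: a five-membered ring running through N1, C7, C6, C3 and O4, with the methyl group on C6 and the formyl group on C3. The right-hand side has two new bonds, C7-C6 and O4-C3. No bond is gone outright: C7-N1 drops to a single bond, and C6-C3 drops to a single bond. The formal charges on N1 and O4 are gone. The changed group is the substituent on N1: an allyl group in the allyl member, a cyclopropyl group in the cyclopropyl member. On each side of each reaction it stands on N1 itself, an atom whose bonds change. In the allyl member a methylene carbon is bonded to N1, and the carbon-carbon double bond of the group lies one atom further off. In the cyclopropyl member a carbon of the three-membered ring is bonded to N1.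

Lower means further towards the negative; at 1.0 kcal/mol or less apart, two reaction energies are too close to call; for both members the reaction energy is taken between the separate, relaxed molecules of the two sides, right-hand side less left-hand side; what is compared throughout is the reaction energy at B3LYP-D3(BJ)/def2-SVP in the gas phase; the same structures, optimised at B3LYP-D3(BJ)/def2-SVP, are used for both kinds of energy, and the harmonic frequencies come from that level; the conditions behind a free energy are an ideal gas at 1 atm for each molecule, and 298.15 K; two molecules end as one in both reactions: translation and rotation are given up for vibration, a loss of entropy that the free energy counts and the electronic energy does not. The allyl member's reaction energy in electronic energy amounts to -27.4 kcal/mol, the cyclopropyl member's to -25.5 kcal/mol; the two differ by 1.9 kcal/mol, with the allyl member the lower. In free energy the reaction energy of the allyl member is -10.2 kcal/mol and that of the cyclopropyl member -8.7 kcal/mol: a difference of 1.5 kcal/mol, and the allyl member lies lower. Subtracting the allyl member's reaction energy from the cyclopropyl member's gives the energy of a formal exchange: the cyclopropyl member's reaction forwards, the allyl member's backwards. From electronic energy to free energy, +17.2 kcal/mol is the shift of the allyl member's reaction energy and +16.8 kcal/mol that of the cyclopropyl member's; the difference was +1.9 kcal/mol and becomes +1.5 kcal/mol: a change of 0.4 kcal/mol. For 286 pairs from 353 reactions of the class, signs aside, the median is 17.5 kcal/mol for a reaction energy's shift and 0.5 kcal/mol for a difference's change, and 1.0 kcal/mol bounds the change in eight pairs out of ten; a lower member is named in electronic energy in 195 pairs; in free energy that member stays lower in 174, gives way in none, and the call is too close in 21; this pair is part of that count. Looking ahead to the next pair of this class, take the difference as it stands in electronic energy and use that value in free energy: eight pairs out of ten stay within 1.0 kcal/mol; the lower member stays the lower in 174 of 195 pairs that can be ranked; the 0.5 kcal/mol of a difference compares with 17.5 kcal/mol for a reaction energy on its own: at least double; the accuracy of the harmonic treatment is not what these counts test. This pair's own difference changes by 0.4 kcal/mol between the two settings, within the rule's 1.0 kcal/mol; the allyl member stays the lower member, in electronic energy and in free energy.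

How often such an estimate holds was counted on some computed cases of the class; for further cases it may hold less often.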